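On seeing `C[N:5]([O:7][CH:2]=O)[NH2:6]`, the forecaster pictured a single cyclic movement of electrons among N6, N5, O7 and C2. The drawn structures set the frame. The formyl carbon C2 hangs on O7, O7 is bonded to N5, and N5 carries a methyl group as well as the amino nitrogen N6. In the products `C[N:5]=[O:7]` and `O=[CH:2][NH2:6]`, the N6-C2 bond forms, the C2-O7 bond breaks and the N5-N6 bond breaks, while N5 and O7 stay joined in the nitroso fragment.

The forecaster reasoned that the lone pair on N6 would attack C2. It expected the electrons of the ester's carbon-oxygen bond to pass onto O7 and to serve, with those of the parting nitrogen-nitrogen bond, in building the nitroso group, but it was mistaken about the nitrogen-nitrogen pair, which in this scheme must leave with N6 as its new lone pair. A small ring of reacting atoms should, in the forecaster's view, align the orbitals poorly and make the climb costly. Against this, the forecaster judged the amino nitrogen a decent nucleophile and the formyl carbon an electrophile, and it thought that the methyl group on N5 would ease the closing of the nitroso group. The barrier was expected to lie under the cost of simple homolysis and above that of an ordinary polar addition. For the position of the saddle point the forecaster argued from two opposing pulls. A release of energy should draw the transition state toward the reactant side, whereas the ring should demand progress in all three bond changes at once. The forecaster concluded that the transition state would be central. The carbon-oxygen bond was expected to be stretched yet still interacting, and the nitrogen-nitrogen bond should likewise be lengthened.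

In the optimised saddle point the reacting atoms form a ring of four atoms, and the path runs in one stage. The geometry comes next, taken bond by bond. The ester linkage starts with C2-O7 at 1.35 Å at the reactant end of the path, and the saddle point has C2-O7 at 1.99 Å at the transition state. The forecast of 1.85 Å for C2-O7 is 0.14 Å shorter than the calculated value and counts as a hit. The hydrazine linkage begins with N5-N6 at 1.38 Å at the reactant end of the path and reaches N5-N6 at 1.63 Å at the transition state. On this second distance, the forecast of 1.80 Å for N5-N6 is 0.17 Å longer than the calculated value. The new amide bond appears with N6-C2 at 1.56 Å, against N6-C2 at 1.36 Å at the product end of the path.

How far has each bond come in electronic terms? For what follows, the charges are IAO charges and the bond orders are of Wiberg's kind, in the IAO basis, at B3LYP-D3(BJ)/def2-SVP. By that count C2-O7 has covered 72% of the way to its product bond order at the transition state, and N6-C2 has covered 62% of the way to its product bond order. For the remaining bond, N5-N6 has covered 31% of the way to its product bond order. The sequence on the way is stated in the same terms: along the path C2-O7 and N6-C2 change together, and along the path N5-N6 lags behind C2-O7. The bond between N5 and O7 shows a bond order of 1.18 for N5-O7 at the transition state. The calculation also assigns a synchronicity of 0.78 at the transition state, and on average the three forming and breaking bonds stand at 55% of their change in bond order at the transition state. As to where the saddle point lies between the two ends, the blind forecast that the transition state would be central holds: the transition state is central.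

What remains is the energy. Throughout, barriers are counted from the minimum at the reactant end of the path; unless something else is named they are given in electronic energy, in the gas phase, at ωB97M-V/def2-TZVP//B3LYP-D3(BJ)/def2-SVP. Between the two ends of the path the calculation finds a -2.6 kcal/mol reaction energy in electronic energy between the minima at the two ends of the path at ωB97M-V/def2-TZVP//B3LYP-D3(BJ)/def2-SVP in the gas phase. Two further functionals were applied to the same geometries. One of them yields a 50.3 kcal/mol barrier in electronic energy above the minimum at the reactant end of the path at B3LYP-D3(BJ)/def2-SVP in the gas phase. The other yields a 51.4 kcal/mol barrier in electronic energy above the minimum at the reactant end of the path at M06-2X/def2-TZVP//B3LYP-D3(BJ)/def2-SVP in the gas phase. The reference value for this discussion is a 49.8 kcal/mol barrier in electronic energy above the minimum at the reactant end of the path at ωB97M-V/def2-TZVP//B3LYP-D3(BJ)/def2-SVP in the gas phase. Set against it, the blind forecast of 37.0 kcal/mol for the barrier in electronic energy above the minimum at the reactant end of the path at ωB97M-V/def2-TZVP//B3LYP-D3(BJ)/def2-SVP in the gas phase lies 12.8 kcal/mol under the calculated value.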